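Start with what sits on the reacting carbons. The diene `[CH2:8]=[CH:6][C:7](=[CH2:4])C` carries a methyl group on C7, an inner carbon; its ends C4 and C8 are plain methylene groups. In the ring ketone `O=C1CC[CH:1]=[C:5]1Br` the double bond C5-C1 lies inside a five-membered ring; C5 bears the bromine and is joined to the carbonyl carbon, while C1 bears a hydrogen. Two bonds form, C8-C5 and C4-C1. The product is `CC1=CC[C@@]2(Br)C(=O)CC[C@H]2C1`, and the reacting atoms make a ring of six atoms at the endo saddle point.

The forecaster reasoned that the ketone next to the double bond makes the ring ketone a good partner for the diene, and that the methyl group helps on the diene's side. It thought that the bromine on C5 would hinder the bond made there somewhat. On the energy released, the forecaster argued that trading two pi bonds for two sigma bonds should pay off strongly, and it expected the brominated quaternary carbon and the ring fusion to take some of that back.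

A word on conventions comes before any energy: the level is ωB97M-V/def2-TZVP//B3LYP-D3(BJ)/def2-SVP in the gas phase and the energies are given in electronic energy, unless something else is named; a barrier is counted from the separated molecules. For this saddle point the calculation gives a barrier in electronic energy above the separated molecules at ωB97M-V/def2-TZVP//B3LYP-D3(BJ)/def2-SVP in the gas phase that comes to 19.8 kcal/mol. On the height of the climb, the blind forecast of 18.0 kcal/mol for the barrier in electronic energy above the separated molecules at ωB97M-V/def2-TZVP//B3LYP-D3(BJ)/def2-SVP in the gas phase lies 1.8 kcal/mol under the calculated value and counts as a hit. The product side shows a reaction energy in electronic energy between the separate, relaxed molecules of the two sides at ωB97M-V/def2-TZVP//B3LYP-D3(BJ)/def2-SVP in the gas phase that comes to -45.0 kcal/mol. The blind forecast of -35.0 kcal/mol for the reaction energy in electronic energy between the separate, relaxed molecules of the two sides at ωB97M-V/def2-TZVP//B3LYP-D3(BJ)/def2-SVP in the gas phase lies 10.0 kcal/mol over the calculated value.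

The same saddle point can be quoted in other kinds of energy. With zero-point energy one finds a barrier in electronic energy with zero-point energy above the separated molecules at ωB97M-V/def2-TZVP//B3LYP-D3(BJ)/def2-SVP in the gas phase that comes to 21.3 kcal/mol, and the next kind is a barrier in enthalpy above the separated molecules at ωB97M-V/def2-TZVP//B3LYP-D3(BJ)/def2-SVP in the gas phase that comes to 20.7 kcal/mol. Then comes a barrier in free energy (harmonic, 1 atm) above the separated molecules at ωB97M-V/def2-TZVP//B3LYP-D3(BJ)/def2-SVP in the gas phase that comes to 34.7 kcal/mol. The treatment of low modes after Grimme places each vibration's entropy between that of a harmonic oscillator and that of a free rotor, closer to the rotor the softer the vibration, while zero-point energy and enthalpy stay harmonic. Treated that way, the step has a barrier in free energy (low modes after Grimme, 1 atm) above the separated molecules at ωB97M-V/def2-TZVP//B3LYP-D3(BJ)/def2-SVP in the gas phase that comes to 35.1 kcal/mol. Changing the standard state leaves a barrier in free energy (low modes after Grimme, 1 M) above the separated molecules at ωB97M-V/def2-TZVP//B3LYP-D3(BJ)/def2-SVP in the gas phase that comes to 33.3 kcal/mol.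

The other question is where the count begins. The two partners can form a complex, and from there the step shows a barrier in electronic energy above the complex of the two partners at ωB97M-V/def2-TZVP//B3LYP-D3(BJ)/def2-SVP in the gas phase that comes to 22.9 kcal/mol.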